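Student: When somebody quotes the barrier of this cycloaddition, which number is meant?

Tutor: Start with the drawn structures. The diene `[CH2:3]=[CH:8]/[CH:2]=[CH:5]/c1ccco1` carries a furyl ring on C5, while its other end, C3, is a plain methylene. The partner `N#C/[CH:7]=[CH:1]\C#N` has one cyano group on C7 and one on C1, on the same side of the double bond. C3-C7 forms and C5-C1 forms, so a ring closes. C8-C2 rises to a double bond. C3-C8 drops to a single bond, and so do C2-C5 and C7-C1. The whole step reads `c1coc(/[CH:5]=[CH:2]/[CH:8]=[CH2:3])c1.N#C/[CH:7]=[CH:1]\C#N>>N#C[C@@H:7]1[CH2:3][CH:8]=[CH:2][C@@H:5](c2ccco2)[C@@H:1]1C#N`. At the saddle point the reacting atoms form a ring of six atoms, in the exo shape.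

From the structures alone, the forecaster reasoned that the furyl group pushes electrons into the diene and that the two cyano groups pull them out of the partner. It reasoned that this pairing should pull the barrier down against an unsubstituted pair. For the reaction energy, the forecaster argued that trading two pi bonds for two sigma bonds should release energy, and it thought that the diene's lost conjugation with the furan would take some of that back.

Now a convention is needed: unless something else is named, an energy here is an electronic energy at ωB97M-V/def2-TZVP on geometries from B3LYP-D3(BJ)/def2-SVP in the gas phase, and a barrier is counted from the separated molecules. For the saddle point the calculation gives a barrier of 15.4 kcal/mol in electronic energy above the separated molecules at ωB97M-V/def2-TZVP//B3LYP-D3(BJ)/def2-SVP in the gas phase. On the height of the climb, the blind forecast of 15.0 kcal/mol for the barrier in electronic energy above the separated molecules at ωB97M-V/def2-TZVP//B3LYP-D3(BJ)/def2-SVP in the gas phase was 0.4 kcal/mol too low, which counts as a hit. The blind forecast of -35.0 kcal/mol for the reaction energy in electronic energy between the separate, relaxed molecules of the two sides at ωB97M-V/def2-TZVP//B3LYP-D3(BJ)/def2-SVP in the gas phase was 10.5 kcal/mol too high.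

Next, change the kind of energy and keep everything else. With vibrations at rest included, going from electronic energy to electronic energy with zero-point energy at B3LYP-D3(BJ)/def2-SVP in the gas phase raises the barrier, counted from the separated molecules, by 1.7 kcal/mol. For the heat content, going from electronic energy to enthalpy at B3LYP-D3(BJ)/def2-SVP in the gas phase moves the barrier, counted from the separated molecules, by 1.0 kcal/mol, which counts as about the same. The free energy is a different matter, and here the same saddle point has a barrier of 30.9 kcal/mol in free energy (low modes after Grimme, 1 atm) above the separated molecules at ωB97M-V/def2-TZVP//B3LYP-D3(BJ)/def2-SVP in the gas phase. The standard state of a free energy for dissolved species is a fixed concentration of one mole per litre in place of a fixed gas pressure. Quoted that way, one finds a barrier of 29.0 kcal/mol in free energy (low modes after Grimme, 1 M) above the separated molecules at ωB97M-V/def2-TZVP//B3LYP-D3(BJ)/def2-SVP in the gas phase.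

Finally, change the starting point of the count. The two partners can meet in a complex on the way, and from there the same saddle point stands at a barrier of 18.4 kcal/mol in electronic energy above the complex of the two partners at ωB97M-V/def2-TZVP//B3LYP-D3(BJ)/def2-SVP in the gas phase.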